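`C[Si](C)(C)C[C:1]1=[CH:7][C@H:8](C)[O:6]1>>C[Si](C)(C)C[C:1](/[CH:7]=[CH:8]/C)=[O:6]`

`CC(=O)OC[C:1]1=[CH:7][C@H:8](C)[O:6]1>>CC(=O)OC[C:1](/[CH:7]=[CH:8]/C)=[O:6]`

One class holds both reactions shown: taken from left to right as drawn, either one is a four-electron ring opening of a 2H-oxete.

The single change between the two structures is the group on C1: the (trimethylsilyl)methyl member carries a methylene carbon bonded to a silicon atom with three methyl groups, and the acetoxymethyl member carries a methylene carbon bonded to the single-bonded oxygen of an acetate ester. Each left-hand side is a four-membered ring of one oxygen and three carbons. In it, O6 is bonded to C1 and C8, a double bond joins C1 and C7, and C7 is bonded to C8, a stereocentre that bears a methyl group. Each right-hand side is an open-chain ketone: O6 is the carbonyl oxygen on C1, and a trans double bond joins C7 and C8. In both members the O6-C8 bond breaks and the ring is gone. O6-C1 rises to a double bond, C7-C8 rises to a double bond, and C1-C7 drops to a single bond. On both sides the changed group stands on C1, an atom whose bonds change, and its methylene carbon is the point of attachment. The silicon atom of the (trimethylsilyl)methyl member and the ester oxygen of the acetoxymethyl member lie two bonds from C1.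

Structures are not part of the comparison: reactants and products are those optimised at B3LYP-D3(BJ)/def2-SVP for both levels; one definition serves both members: right-hand side less left-hand side, taken between the reactant and the product, each at its lowest located minimum; what is compared throughout is the electronic reaction energy in the gas phase; reaction energies are ranked with their signs, the more negative being the lower, and not ranked at 1.0 kcal/mol or less apart.

At M06-2X/def2-TZVP, -24.9 kcal/mol is computed as the reaction energy of the (trimethylsilyl)methyl member, -26.2 kcal/mol as that of the acetoxymethyl member; the acetoxymethyl member's reaction energy is the lower of the two, by 1.3 kcal/mol.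

For the reaction energy at ωB97M-V/def2-TZVP the calculation returns -24.9 kcal/mol for the (trimethylsilyl)methyl member and -26.0 kcal/mol for the acetoxymethyl member, so that the acetoxymethyl member lies 1.1 kcal/mol lower.

The difference, the acetoxymethyl member's reaction energy less the (trimethylsilyl)methyl member's, is itself a reaction energy: that of a formal exchange, the acetoxymethyl member's reaction run forwards and the (trimethylsilyl)methyl member's run backwards.

The step from M06-2X/def2-TZVP to ωB97M-V/def2-TZVP changes the reaction energy of the (trimethylsilyl)methyl member by 0.0 kcal/mol and that of the acetoxymethyl member by +0.2 kcal/mol; the difference reads -1.3 kcal/mol at M06-2X/def2-TZVP and -1.1 kcal/mol at ωB97M-V/def2-TZVP and so changes by 0.2 kcal/mol.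

For 367 counted pairs from 263 reactions of the class, one reaction energy shifts by 0.3 kcal/mol and a pair's difference by 0.4 kcal/mol (median sizes); in eight pairs out of ten the difference changes by 0.8 kcal/mol at most; for the 295 pairs that can be ranked at M06-2X/def2-TZVP, the ranking at ωB97M-V/def2-TZVP is the same in 279, reversed in none and too close to call in 16; this pair is one of the pairs counted for the class.

In the case of one more pair from this class, the difference at M06-2X/def2-TZVP is kept as the estimate at ωB97M-V/def2-TZVP, with 0.8 kcal/mol either way covering eight cases out of ten; the lower member stays the lower in 279 of 295 pairs that can be ranked; single reaction energies are shifted no more than differences in this class: 0.3 kcal/mol against 0.4 kcal/mol in the median; agreement between the two settings is counted; the accuracy of either level is a separate matter.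

Carried over unchanged, this pair's difference would be off by 0.2 kcal/mol, within the 0.8 kcal/mol allowed; the ranking is the same both times: the acetoxymethyl member lies lower at M06-2X/def2-TZVP and at ωB97M-V/def2-TZVP.

How often such an estimate holds was counted on some computed cases of the class; for further cases it may hold less often.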